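`C[S@:3](=[O:7])[C@@:1]1(C2CC2)CCCC[CH2:6]1`

Start from the drawing. C1, a carbon of the six-membered ring, bears the sulfur S3 and a cyclopropyl group; S3 carries a methyl group and O7; the ring neighbour C6 is a methylene carbon holding H6. As drawn: `C[S@:3](=[O:7])[C@@:1]1(C2CC2)CCCC[CH2:6]1>>C[S:3][OH:7].C1CC[CH:6]=[C:1](C2CC2)C1`. H6-O7 forms, H6-C6 breaks, C1-S3 breaks, S3-O7 drops to a single bond, and C6-C1 rises to a double bond. As drawn, from left to right, this step is a sulfoxide syn elimination.

The forecaster reasoned that a tertiary sulfoxide should eliminate more easily than a secondary one because its breaking bond would be weaker and its alkene trisubstituted. It expected conjugation with the cyclopropyl group to lower the barrier. The forecaster thought that reaching the syn arrangement in the ring should cost some energy. The forecaster judged that relief at the quaternary C1 and the conjugated trisubstituted alkene should leave the step uphill.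

Now to the climb itself. For everything below, unless the sentence names something else, read every energy as electronic energy at ωB97M-V/def2-TZVP on geometries from B3LYP-D3(BJ)/def2-SVP in the gas phase and every barrier as measured from the reactant at its lowest located minimum. The calculation finds a 35.4 kcal/mol barrier at ωB97M-V/def2-TZVP//B3LYP-D3(BJ)/def2-SVP in the gas phase, in electronic energy, above the reactant at its lowest located minimum. On this barrier, the blind forecast of 27.0 kcal/mol for the barrier in electronic energy above the reactant at its lowest located minimum at ωB97M-V/def2-TZVP//B3LYP-D3(BJ)/def2-SVP in the gas phase lies 8.4 kcal/mol under the calculated value.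

Kinds of energy next, same saddle point throughout. Zero-point energy gives a 31.4 kcal/mol barrier at ωB97M-V/def2-TZVP//B3LYP-D3(BJ)/def2-SVP in the gas phase, in electronic energy with zero-point energy, above the reactant at its lowest located minimum. Enthalpy gives a 31.6 kcal/mol barrier at ωB97M-V/def2-TZVP//B3LYP-D3(BJ)/def2-SVP in the gas phase, in enthalpy, above the reactant at its lowest located minimum. Harmonic free energy gives a 30.8 kcal/mol barrier at ωB97M-V/def2-TZVP//B3LYP-D3(BJ)/def2-SVP in the gas phase, in free energy (harmonic, 1 atm), above the reactant at its lowest located minimum. Its molar standard state gives a 30.8 kcal/mol barrier at ωB97M-V/def2-TZVP//B3LYP-D3(BJ)/def2-SVP in the gas phase, in free energy (harmonic, 1 M), above the reactant at its lowest located minimum.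

Note on the low modes: the treatment after Grimme gives each vibration an entropy between that of a harmonic oscillator and that of a free rotor, nearer the rotor the softer the vibration, while zero-point energy and enthalpy stay harmonic. With it, the free energy comes to a 30.9 kcal/mol barrier at ωB97M-V/def2-TZVP//B3LYP-D3(BJ)/def2-SVP in the gas phase, in free energy (low modes after Grimme, 1 atm), above the reactant at its lowest located minimum. Its molar standard state comes to a 30.9 kcal/mol barrier at ωB97M-V/def2-TZVP//B3LYP-D3(BJ)/def2-SVP in the gas phase, in free energy (low modes after Grimme, 1 M), above the reactant at its lowest located minimum.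

Then the methods, on unchanged geometries. With the saddle point and the minima on both sides kept as optimised at B3LYP-D3(BJ)/def2-SVP, the barrier in electronic energy above the reactant at its lowest located minimum in the gas phase comes to 23.0 kcal/mol at B3LYP-D3(BJ)/def2-SVP, 25.8 kcal/mol at B3LYP-D3(BJ)/6-31G(d), 25.7 kcal/mol at PBE0-D3(BJ)/def2-SVP and 35.4 kcal/mol at ωB97M-V/def2-TZVP. Against the geometry's own method, from B3LYP-D3(BJ)/def2-SVP to B3LYP-D3(BJ)/6-31G(d)//B3LYP-D3(BJ)/def2-SVP the barrier, counted from the reactant at its lowest located minimum, rises by 2.8 kcal/mol; both barriers are in electronic energy in the gas phase. The second comparison: from B3LYP-D3(BJ)/def2-SVP to PBE0-D3(BJ)/def2-SVP//B3LYP-D3(BJ)/def2-SVP the barrier, counted from the reactant at its lowest located minimum, rises by 2.7 kcal/mol; both barriers are in electronic energy in the gas phase.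

Continuum solvent comes last. At B3LYP-D3(BJ)/def2-SVP, in electronic energy, a conductor-like polarizable continuum model of acetonitrile in place of the gas phase raises the barrier, counted from the reactant at its lowest located minimum, by 1.7 kcal/mol. At B3LYP-D3(BJ)/def2-SVP, in electronic energy, the SMD (solvation model based on density) continuum model of acetonitrile in place of the gas phase moves the barrier, counted from the reactant at its lowest located minimum, by 0.8 kcal/mol: the two values count as about the same. At B3LYP-D3(BJ)/def2-SVP, in electronic energy, a conductor-like polarizable continuum model of toluene in place of the gas phase moves the barrier, counted from the reactant at its lowest located minimum, by 0.9 kcal/mol: the two values count as about the same. At B3LYP-D3(BJ)/def2-SVP, in electronic energy, the SMD (solvation model based on density) continuum model of toluene in place of the gas phase moves the barrier, counted from the reactant at its lowest located minimum, by 0.1 kcal/mol: the two values count as about the same.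

Finally, where the step leads. The path shows a reaction energy of 3.1 kcal/mol at ωB97M-V/def2-TZVP//B3LYP-D3(BJ)/def2-SVP in the gas phase, in electronic energy, between the minima at the two ends of the path. Its ends also show a reaction energy of -4.9 kcal/mol at B3LYP-D3(BJ)/def2-SVP in the gas phase, in electronic energy, between the minima at the two ends of the path. The two sides show a reaction energy of 15.2 kcal/mol at ωB97M-V/def2-TZVP//B3LYP-D3(BJ)/def2-SVP in the gas phase, in electronic energy, between the separate, relaxed molecules of the two sides. The blind forecast of 4.0 kcal/mol for the reaction energy in electronic energy between the separate, relaxed molecules of the two sides at ωB97M-V/def2-TZVP//B3LYP-D3(BJ)/def2-SVP in the gas phase lies 11.2 kcal/mol under the calculated value.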